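Which bonds have to be made and broken between the labelled atoms of `C/[N:6]=[N+:9](\C)[N-:8]C(=O)C(F)(F)F.O=[N+]([O-])[CH:3]=[CH2:4]>>C[N:6]1[N:9](C)[N:8](C(=O)C(F)(F)F)[C@H:3]([N+](=O)[O-])[CH2:4]1`? The step drawn here, read from left to right, is a 1,3-dipolar cycloaddition of an azimine to an alkene. Two bonds form, N6-C4 and N8-C3. N6-N9 drops to a single bond, and C4-C3 drops to a single bond. What are you looking at on the left? The azimine is an open chain of three nitrogens, N6, N9 and N8 in that order. N6 carries a methyl group and is doubly bonded to N9. N9, the central nitrogen, carries a second methyl group and a formal positive charge, and a single bond joins it to N8. N8 carries the formal negative charge and a trifluoroacetyl group, bound through its carbonyl carbon. And the alkene? It is nitroethene: C3 bears the nitro group and one hydrogen, C4 is the unsubstituted methylene end, and a double bond joins the two. Which end goes to which? As drawn, N6 goes to the methylene end C4, and N8 goes to C3, the carbon with the nitro group. Does anything on the drawing break? Nothing does: every atom keeps the neighbours it had, and the two molecules join at both ends. What is new on the right is a saturated five-membered ring of three nitrogens and two carbons, with the formal charges of N9 and N8 gone. C3 is drawn as a stereocentre in that ring, holding the nitro group and its hydrogen, and C4 is a ring methylene bonded to N6. The geometries come from B3LYP-D3(BJ)/def2-SVP; the barriers, electronic energies in the gas phase, count from the separated molecules. The path computed for this step runs through the exo saddle point. This step's barrier is 14.4 kcal/mol at M06-2X/def2-TZVP and 13.6 kcal/mol at ωB97M-V/def2-TZVP: it moves by -0.8 kcal/mol. That move has a median of -0.6 kcal/mol in its class (154 steps computed alike) and runs from -1.4 kcal/mol to +0.2 kcal/mol in eight of ten: this step lies inside that span. The barrier at M06-2X/def2-TZVP with the class's median added came within 0.8 kcal/mol of the barrier at ωB97M-V/def2-TZVP in eight of ten or more of these steps: allow for as much on a next step of the class. For this step the sum is 13.8 kcal/mol and the barrier at ωB97M-V/def2-TZVP 13.6 kcal/mol: 0.2 kcal/mol apart, within the allowance.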